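`C[Si](C)(C)[N:3]=[N+:6]=[N-:7].N#CC[CH:9]=[CH2:5]`

Two bonds have to be made: N3-C9 and N7-C5. Here is the step as drawn: `C[Si](C)(C)[N:3]=[N+:6]=[N-:7].N#CC[CH:9]=[CH2:5]>>C[Si](C)(C)[N:3]1[N:6]=[N:7][CH2:5][C@@H:9]1CC#N`. Nothing is drawn as breaking. C9-C5 drops to a single bond, and N3-N6 drops to a single bond too.

As drawn, from left to right, this step is a 1,3-dipolar cycloaddition of an azide to an alkene. Partner A is `C[Si](C)(C)[N:3]=[N+:6]=[N-:7]`, which bears N3, N6 and N7, and partner B is `[CH2:5]=[CH:9]CC#N`, which bears C5 and C9.

I look at what sits on the reacting atoms. N3 carries the trimethylsilyl group. C9 carries a methylene with the cyano group on it, and C5 is a bare methylene end. The product is a five-membered ring.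

I have three questions now. Do both new bonds close in one go, or does the path stop on the way? How far has each come at the saddle point? What does each partner pay to get there?

I go to the saddle point. The calculation finds it with a single imaginary frequency of 438i cm-1. What moves in that mode? Of the stretching of the two forming bonds in the imaginary mode, N3-C9 makes up 42%. I take the geometry next. The optimised structure has 2.10 Å for N3-C9 and 2.06 Å for N7-C5 at the transition state.

Now I want bond orders as well. By bond order is meant the Wiberg bond order in the IAO basis, by charge the IAO charge, at B3LYP-D3(BJ)/def2-SVP. The two new bonds stand at N3-C9 with a bond order of 0.38 at the transition state and N7-C5 with a bond order of 0.43. On average the two forming bonds stand at 41% of their change in bond order. The pair has a synchronicity of 0.95 at the transition state. I check the old bonds as well: N3-N6 with a bond order of 1.46 at the transition state, C9-C5 with a bond order of 1.50 and N6-N7 with a bond order of 2.04. This is a central transition state, and the path has a single stage.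

Now I commit to energies. What follows is electronic energy at PBE0-D3(BJ)/def2-SVP on geometries from B3LYP-D3(BJ)/def2-SVP in the gas phase, with each barrier counted from the complex of the two partners, wherever nothing else is named. How high is the climb? The computed answer is a barrier that comes to 20.9 kcal/mol in electronic energy above the complex of the two partners at PBE0-D3(BJ)/def2-SVP//B3LYP-D3(BJ)/def2-SVP in the gas phase.

Next I ask what bending costs. I pull the partners apart at the saddle point and price each one. The electronic distortion energy of partner A at B3LYP-D3(BJ)/def2-SVP in the gas phase, 26.1 kcal/mol, is larger than that of partner B, 10.6 kcal/mol. Once both are bent, the partners meet, and I ask what that contact pays back. The calculation puts it at an electronic interaction energy of -22.4 kcal/mol between the two distorted partners at the transition state at B3LYP-D3(BJ)/def2-SVP in the gas phase.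

I also compare orbitals. Which pairing of an occupied orbital with an empty one has the narrower spacing? The gap from the HOMO of partner B to the LUMO of partner A at B3LYP-D3(BJ)/def2-SVP, 7.9 eV, is larger than the gap from the HOMO of partner A to the LUMO of partner B at B3LYP-D3(BJ)/def2-SVP, 6.6 eV.

One thing remains: where does the step end? The closed ring comes with a -23.2 kcal/mol reaction energy in electronic energy between the minima at the two ends of the path at PBE0-D3(BJ)/def2-SVP//B3LYP-D3(BJ)/def2-SVP in the gas phase.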